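`C=C/C=C/[c:5]1o[cH:8][cH:9][cH:1]1.COC(=O)[CH:2]=[CH2:7]`

Look at the ring of six atoms in which the bonds change at the saddle point: C5, C1, C9, C8, C7 and C2. You can find them all in the drawn step: `C=C/C=C/[c:5]1o[cH:8][cH:9][cH:1]1.COC(=O)[CH:2]=[CH2:7]>>C=C/C=C/[C@:5]12O[C@H:8]([CH:9]=[CH:1]1)[CH2:7][C@@H:2]2C(=O)OC`. Four of them, C5, C1, C9 and C8, are carbons of the oxygen ring of `C=C/C=C/c1ccco1`, and C2 and C7 are the two carbons of the double bond in `C=CC(=O)OC`.

The step drawn here, read from left to right, is a Diels-Alder reaction.

Which bonds must form? C5-C2 and C8-C7 are the new bonds, and you can see that the ring oxygen then bridges C5 and C8 in `C=C/C=C/[C@:5]12[CH:1]=[CH:9][C@H:8]([CH2:7][C@@H:2]1C(=O)OC)O2`. What happens to the rest of the ring? C2-C7 drops to a single bond, C5-C1 and C9-C8 drop to single bonds, and C1-C9 rises to a double bond. C5 keeps its open carbon chain and C2 keeps its ester group. The saddle point is endo, with the ester's carbonyl group s-cis to the reacting C2-C7 double bond.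

Where do the geometries come from? The saddle point and the minima on both sides were optimised at B3LYP-D3(BJ)/def2-SVP, and every other level here is a single point on those geometries. What does each of those levels do to the barrier, and what does it do to the reaction energy? Unless something else is named, an energy here is an electronic energy at B3LYP-D3(BJ)/def2-SVP in the gas phase and a barrier is counted from the separated molecules.

Take the shifts now, one level at a time. To begin with, from B3LYP-D3(BJ)/def2-SVP to M06-2X/6-31G(d)//B3LYP-D3(BJ)/def2-SVP the barrier, counted from the separated molecules, rises by 2.0 kcal/mol; both barriers are in electronic energy in the gas phase. Now turn to the next name on your list: from B3LYP-D3(BJ)/def2-SVP to PBE0-D3(BJ)/def2-SVP//B3LYP-D3(BJ)/def2-SVP the barrier, counted from the separated molecules, falls by 2.9 kcal/mol; both barriers are in electronic energy in the gas phase. The last two levels share a functional's name and differ in basis set. For one of the pair, from B3LYP-D3(BJ)/def2-SVP to ωB97X-D/def2-SVP//B3LYP-D3(BJ)/def2-SVP the barrier, counted from the separated molecules, rises by 3.0 kcal/mol; both barriers are in electronic energy in the gas phase. For its partner, from B3LYP-D3(BJ)/def2-SVP to ωB97X-D/6-311+G(d,p)//B3LYP-D3(BJ)/def2-SVP the barrier, counted from the separated molecules, rises by 4.5 kcal/mol; both barriers are in electronic energy in the gas phase.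

So how high is the barrier itself? The saddle point's own level gives a 12.9 kcal/mol barrier at B3LYP-D3(BJ)/def2-SVP in the gas phase, in electronic energy, above the separated molecules. Next in your order comes a 14.9 kcal/mol barrier at M06-2X/6-31G(d)//B3LYP-D3(BJ)/def2-SVP in the gas phase, in electronic energy, above the separated molecules. After that you have a 10.0 kcal/mol barrier at PBE0-D3(BJ)/def2-SVP//B3LYP-D3(BJ)/def2-SVP in the gas phase, in electronic energy, above the separated molecules. The pair with the shared name starts with a 15.9 kcal/mol barrier at ωB97X-D/def2-SVP//B3LYP-D3(BJ)/def2-SVP in the gas phase, in electronic energy, above the separated molecules. Its partner gives a 17.4 kcal/mol barrier at ωB97X-D/6-311+G(d,p)//B3LYP-D3(BJ)/def2-SVP in the gas phase, in electronic energy, above the separated molecules.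

Now the reaction energies, in the same order. You start from a reaction energy of -4.0 kcal/mol at B3LYP-D3(BJ)/def2-SVP in the gas phase, in electronic energy, between the separate, relaxed molecules of the two sides. Next comes a reaction energy of -10.9 kcal/mol at M06-2X/6-31G(d)//B3LYP-D3(BJ)/def2-SVP in the gas phase, in electronic energy, between the separate, relaxed molecules of the two sides. Then you meet a reaction energy of -13.1 kcal/mol at PBE0-D3(BJ)/def2-SVP//B3LYP-D3(BJ)/def2-SVP in the gas phase, in electronic energy, between the separate, relaxed molecules of the two sides. The pair closes the list, first with a reaction energy of -11.4 kcal/mol at ωB97X-D/def2-SVP//B3LYP-D3(BJ)/def2-SVP in the gas phase, in electronic energy, between the separate, relaxed molecules of the two sides. Its partner gives a reaction energy of -9.3 kcal/mol at ωB97X-D/6-311+G(d,p)//B3LYP-D3(BJ)/def2-SVP in the gas phase, in electronic energy, between the separate, relaxed molecules of the two sides.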